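Notes to self, for later. Reading the groups off `FC(F)(F)[C:5]([CH:8]=[CH2:6])=[O:2].C[C:9](c1c(F)c(F)c(F)c(F)c1F)=[CH2:7]>>C[C@:9]1(c2c(F)c(F)c(F)c(F)c2F)[O:2][C:5](C(F)(F)F)=[CH:8][CH2:6][CH2:7]1`: the trifluoromethyl group sits on C5, which also holds the carbonyl oxygen O2, and C5 is joined through C8 to the methylene end C6. On the other partner, C9 carries a methyl group and a pentafluorophenyl ring, and its neighbour C7 is the methylene end. Two bonds form, C6-C7 and O2-C9. The product as drawn is a six-membered ring holding one oxygen. C5-O2 drops to a single bond, C8-C5 rises to a double bond, and C6-C8 and C7-C9 each drop to a single bond. In the product C9 is a quaternary centre, bonded to O2, C7, the methyl group and the aryl ring.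

The step drawn here, read from left to right, is a hetero-Diels-Alder reaction of a heterodiene with an alkene.

O2, C5, C8 and C6 make up the heterodiene, and C7 and C9 are the alkene carbons. The forecaster reasoned that joining the two methylene ends would leave positive character on C9 and negative character on O2. It expected C6-C7 to run ahead of O2-C9 for that reason. One transition state should still carry the whole step, so the forecaster expected one stage. The forecaster argued that the pentafluorophenyl ring would make the alkene a sluggish donor. It thought that the quaternary centre growing at C9 would add to the barrier as well. The forecaster judged the transition state central because the forming carbon-carbon bond should already be substantially developed.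

Now the path itself. Unless the sentence names something else, read every energy as electronic energy at B3LYP-D3(BJ)/def2-SVP in the gas phase and every barrier as measured from the complex of the two partners. The path computed for this step runs through the exo saddle point. Endo and exo go by the alkene's methyl group here, and not by its aryl group. By bond order is meant the Wiberg bond order in the IAO basis.

The atoms to watch are C6, C7, O2 and C9: the point at 2% of the stretch of the path in which the bonds change has an electronic energy at B3LYP-D3(BJ)/def2-SVP in the gas phase of 8.4 kcal/mol above the complex of the two partners, with 2.54 Å for C6-C7 (bond order 0.09), 2.84 Å for O2-C9 (0.02).

Where does the transition state lie? The transition state comes at 32% of the stretch of the path in which the bonds change. The blind forecast that the transition state would be central does not hold: at the transition state the two forming bonds stand, on average, at 34% of their change in bond order; under 40% counts as early and over 60% as late, so it is early; the per cent of the stretch measures something else, the place on the way.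

How high is the climb? The calculation gives a 25.2 kcal/mol barrier at ωB97M-V/def2-TZVP//B3LYP-D3(BJ)/def2-SVP in the gas phase, in electronic energy, above the complex of the two partners. Beside it stands an 18.1 kcal/mol barrier at B3LYP-D3(BJ)/def2-SVP in the gas phase, in electronic energy, above the complex of the two partners. The blind forecast of 18.0 kcal/mol for the barrier in electronic energy above the complex of the two partners at B3LYP-D3(BJ)/def2-SVP in the gas phase came out 0.1 kcal/mol too low, which counts as a hit.

Do the bonds change together or one after the other? The blind forecast that C6-C7 would change before O2-C9 along the path holds: along the path O2-C9 lags behind C6-C7. C6-C7 is half changed at 30% of the stretch of the path in which the bonds change, and O2-C9 is half changed at 71% of that stretch.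

How many stages does the path run in? The blind forecast that the path would run in one stage holds: along the path the bonds change in one stage.

Now C6-C7 and O2-C9 again: the point at 99% of the stretch of the path in which the bonds change has an electronic energy at B3LYP-D3(BJ)/def2-SVP in the gas phase of 3.8 kcal/mol below the complex of the two partners, with 1.54 Å for C6-C7 (bond order 0.99), 1.55 Å for O2-C9 (0.82). From the point at 99% of that stretch the energy has 18.7 kcal/mol yet to fall to the minimum at the product end of the path. The step has a -22.5 kcal/mol reaction energy at B3LYP-D3(BJ)/def2-SVP in the gas phase, in electronic energy, between the minima at the two ends of the path.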